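Notes from the drawing, starting with what sits on and next to the reacting atoms: `Clc1ccc([N+:8]([CH-:4][CH:3]=[CH2:6])=[CH2:9])cc1>>Clc1ccc([N:8]2[CH:4]=[CH:3][CH2:6][CH2:9]2)cc1`. The step drawn here, read from left to right, is a 1,5-electrocyclisation of a C-vinyl azomethine ylide. The two carbons that get joined are C9 and C6, both bare methylene ends with two hydrogens each and no substituent. Next to C9 stands N8, which carries a para-chlorophenyl group and, in the reactant, a formal plus charge. Next to C6 stands C3, which bears one hydrogen. C4 also bears one hydrogen, and it carries the formal minus charge of the reactant. Apart from the benzene ring, the reactant is an open five-atom chain running from C9 through N8, C4 and C3 to C6, with a double bond at each end, N8-C9 and C3-C6. On the product side, C9-C6 is the new bond, joining the two ends of that chain. N8-C9 drops to a single bond, C3-C6 drops to a single bond, and C4-C3 rises to a double bond. As drawn, no pair of bonded atoms comes apart. The formal charges on N8 and C4 are gone. The product is a neutral molecule whose new ring is five-membered, made of four carbons and one nitrogen, with one carbon-carbon double bond and two neighbouring methylene groups. The two reaction energies told here are taken between the reactant and the product, each at its lowest located minimum, as the product side's energy less the reactant side's; the class is one in which one molecule becomes another; a single level serves throughout, B3LYP-D3(BJ)/def2-SVP in the gas phase, for geometries and harmonic frequencies too. In electronic energy the reaction energy is -42.9 kcal/mol, with zero-point energy -40.4 kcal/mol: this step's correction comes to +2.5 kcal/mol. The correction is a change in zero-point energy, the energy that every vibration keeps even at absolute zero: no molecule is gained or lost here, so the correction reflects stiffer or softer vibrations, not more or fewer of them. Taking every class together, over 14,077 computed steps in which one molecule becomes another, none larger than 26 non-hydrogen atoms, the correction has a median of 0.0 kcal/mol, and four in five lie between -0.9 kcal/mol and +1.8 kcal/mol; without a class to go by, the estimate is the electronic reaction energy itself, give or take 1.8 kcal/mol. Narrowed to this class (124 counted steps) the median correction is +2.1 kcal/mol and four in five fall between +1.8 kcal/mol and +2.5 kcal/mol; this step lies at the upper end of that range. The reaction energy with zero-point energy of a further step of this class is estimated by its electronic reaction energy plus 2.1 kcal/mol, the margin being 0.4 kcal/mol (how far that range reaches from its median); a margin here is on the correction alone, not on the reaction energy's own accuracy. Worked on this step, the rule by the count of molecules keeps -42.9 kcal/mol; computed: -40.4 kcal/mol; 2.5 kcal/mol apart, outside the count's margin of 1.8 kcal/mol. Worked with the class's median, -42.9 kcal/mol plus 2.1 kcal/mol comes to -40.8 kcal/mol, 0.4 kcal/mol from the computed -40.4 kcal/mol, inside the class's margin of 0.4 kcal/mol; here the class's rule comes nearer.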